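Let us begin with what the forecaster has on the board: the structures, the bonds that change and the question, and no number of any kind. What it cannot see is an energy, a length or a bond order. Here is the step as drawn: `C(CCc1ccc(c(OC)c1)OC)[c:3]1cc(O)[c:11]([O:9][C:4](C)([CH:5]=[CH2:6])C)[cH:8][c:7]1OC>>[C:11]1(=[O:9])C(O)=C[C:3](CCCc2ccc(OC)c(c2)OC)=[C:7](OC)[C@H:8]1[CH2:6][CH:5]=[C:4](C)C`

In kind, the step is the Claisen rearrangement of an allyl aryl ether.

We read the labels together. The ether oxygen O9 joins the ring carbon C11 to C4, and C4 bears two methyl groups and a vinyl group made of C5 and C6. The ring carbon C8 carries a hydrogen and stands between C11 and C7. C7 bears a methoxy group and is bonded to C3, which bears the side chain. Between the two drawn sides, C6-C8 forms and C4-O9 breaks. O9-C11, C5-C4 and C7-C3 each rise to a double bond, while C6-C5, C11-C8 and C8-C7 each drop to a single bond. In the product, C8 is bonded to hydrogen and to C6.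

The forecaster reasoned that giving up the aromatic ring would make the barrier high. It argued that the two methyl groups on C4 would matter most. It reasoned that they would weaken the carbon-oxygen bond and stabilize positive charge on C4. It expected the barrier to sit below that of a plain allyl aryl ether. The forecaster thought the methoxy group on C7 and the ring hydroxyl would help a polarized transition state. It expected the hydroxyl group to give back part of that gain through a contact with O9 in the reactant.

The forecaster pictured a dissociative transition state with both partial bonds long. It reasoned that the tertiary allyl terminus would stretch C4-O9 beyond unsubstituted cases. It expected C6-C8 to stay longer than C4-O9 because breaking should outpace making.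

We turn to the calculation. Counting starts at the reactant-side minimum, in gas-phase electronic energy, save where noted. Both energies and geometries were taken from a neural network potential named OrbMol v2.

How high is the climb? The computation finds a barrier of 31.4 kcal/mol. The blind forecast of 31.0 kcal/mol for the barrier was 0.4 kcal/mol too low. The product side comes with a reaction energy of 6.3 kcal/mol, from start to end of the path. The barrier is that of a single starting conformer.

Now we ask how far each bond has come. Wiberg bond orders stem from GFN2-xTB. For the two bonds that form and break, we read a bond order of 0.31 for C6-C8 at the transition state and a bond order of 0.25 for C4-O9. Around the ring, the computed structure shows a bond order of 1.20 for C11-C8, a bond order of 1.25 for C8-C7 and a bond order of 1.44 for C7-C3. At the oxygen we find a bond order of 1.42 for O9-C11. The allyl part shows a bond order of 1.41 for C5-C4 and a bond order of 1.49 for C6-C5.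

Let us put lengths on the board, beginning with the bond that breaks. The calculation returns C4-O9 of length 1.46 Å at the start of the path, and the optimised structure gives C4-O9 of length 2.16 Å at the transition state. The forecast of 2.30 Å for C4-O9 proved 0.14 Å too long.

The bond that forms comes next, and here we write down C6-C8 measuring 1.57 Å at the product end of the path and C6-C8 measuring 2.21 Å in the transition structure. The forecast of 2.45 Å for C6-C8 came out 0.24 Å too long. The potential approximates ωB97M-V in def2-TZVPD. To agree with DFT on steps of this kind, the energy of the saddle point was lowered by three tenths of a kcal/mol.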